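One bond has to be made and two have to be broken in `c1ccc(O[CH2:4][C:2](=[O:6])[N-:8][Br:5])cc1>>c1ccc(O[CH2:4][N:8]=[C:2]=[O:6])cc1.[Br-:5]`: C4-N8 forms, C4-C2 breaks and N8-Br5 breaks. The step drawn here, read from left to right, is a Hofmann rearrangement of an N-haloamide anion to an isocyanate and a halide ion.

On the left stands the anion `[O:6]=[C:2]([CH2:4]Oc1ccccc1)[N-:8][Br:5]`. The formal negative charge sits on N8, and N8 holds two neighbours, C2 and Br5. C2 is the carbonyl carbon, double-bonded to O6, and it has C4 as its third neighbour. C4 is a methylene carbon that carries the phenoxy group, and that group stays on C4 in both structures as drawn. On the right stands the isocyanate `[O:6]=[C:2]=[N:8][CH2:4]Oc1ccccc1`, with the bromide ion `[Br-:5]` beside it. There C4 is bonded to N8, and N8, C2 and O6 form a row joined by two double bonds. N8 and C2 are neighbours on both sides, so C4 moves across a single bond, from one end of it to the other. C2-N8 rises to a double bond. Br5 ends up with no bond at all.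

Now the path itself, from the reactant end. Barriers are counted from the minimum at the reactant end of the path; unless something else is named they are given in electronic energy, in a conductor-like polarizable continuum model of water, at B3LYP-D3(BJ)/ma-def2-SVP (with p functions on hydrogen); the geometries were optimised in that medium too. The charges are IAO charges and the bond orders are of Wiberg's kind, in the IAO basis. The atoms to look at are C4, with its distances to C2 and N8, and N8, with its distance to Br5. 25% into the stretch of the path in which the bonds change, the electronic energy at B3LYP-D3(BJ)/ma-def2-SVP (with p functions on hydrogen) in a conductor-like polarizable continuum model of water stands at 13.4 kcal/mol above the minimum at the reactant end of the path; C4-N8 is 2.24 Å long (bond order 0.10), C4-C2 is 1.64 Å long (0.75), N8-Br5 is 2.40 Å long (0.61).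

Where on the way does the transition state lie? The transition state lies at 39% of the stretch of the path in which the bonds change.

And how far have the bonds come at that point? The three forming and breaking bonds have made 43% of their change in bond order at the transition state, on average: by that measure (under 40% early, over 60% late) it is central; where it lies on the way, in per cent of the stretch, is another measure.

How high does the path climb to reach it? The climb comes out as a barrier of 16.4 kcal/mol in electronic energy above the minimum at the reactant end of the path at B3LYP-D3(BJ)/ma-def2-SVP (with p functions on hydrogen) in a conductor-like polarizable continuum model of water. Beside it stands a barrier of 21.2 kcal/mol in electronic energy above the minimum at the reactant end of the path at ωB97M-V/def2-TZVP//B3LYP-D3(BJ)/ma-def2-SVP (with p functions on hydrogen) in a conductor-like polarizable continuum model of water.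

Do the three bonds change together or one after the other? Along the path N8-Br5 changes before C4-N8, and along the path C4-N8 lags behind C4-C2. Each bond has its own mark on the way. C4-N8 reaches half of its change at 65% of the stretch of the path in which the bonds change, C4-C2 reaches half of its change at 43% of that stretch, and N8-Br5 reaches half of its change at 32% of that stretch.

Now to the descent beyond the transition state. The bonds to look at are again C4-N8, C4-C2 and N8-Br5. 98% into the stretch of the path in which the bonds change, the electronic energy at B3LYP-D3(BJ)/ma-def2-SVP (with p functions on hydrogen) in a conductor-like polarizable continuum model of water stands at 24.0 kcal/mol below the minimum at the reactant end of the path; C4-N8 is 1.52 Å long (bond order 0.87), C4-C2 is 2.13 Å long (0.06), N8-Br5 is 3.18 Å long (0.01).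

At 98% of that stretch the path is not yet at its end: the energy there lies 19.6 kcal/mol above the minimum at the product end of the path. The calculation finds a -43.6 kcal/mol reaction energy in electronic energy between the minima at the two ends of the path at B3LYP-D3(BJ)/ma-def2-SVP (with p functions on hydrogen) in a conductor-like polarizable continuum model of water.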